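The groups at the reacting atoms can be read from the reaction as drawn: `C/[N+:7]([CH2-:6])=[CH:9]/[C:8](C)=O.N#CC[CH:2]=[CH2:1]>>C[N:7]1[CH2:6][C@H:2](CC#N)[CH2:1][C@@H:9]1[C:8](C)=O`. As drawn, from left to right, this step is a 1,3-dipolar cycloaddition of an azomethine ylide to an alkene.

In the ylide, N7 carries a formal positive charge and a methyl group, and it stands between the two reacting carbons. One of these, C6, is a methylene carbon with a formal negative charge and nothing on it but its two hydrogens. The other, C9, is joined to N7 by a double bond, bears one hydrogen, and is attached to C8, the carbonyl carbon of an acetyl group. The ketone thus sits directly on a reacting atom, and C6 has no such neighbour. The alkene is a terminal one: C1 is a bare methylene end, and C2 bears one hydrogen and a cyanomethyl group, so the cyano group stands one carbon away from the reacting atom.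

Two bonds form in this step, C9-C1 and C6-C2, and each joins the ylide to the alkene. The acetyl-bearing carbon of the ylide thus meets the unsubstituted end of the alkene, and the methylene carbon of the ylide meets the carbon with the cyanomethyl group. In the same step, C1-C2 drops to a single bond. New in the product is a five-membered ring of N7, C6, C2, C1 and C9: N7 keeps its methyl group, is joined to C9 by a single bond and bears no formal charge, C9 bears the acetyl group and one hydrogen, C2 the cyanomethyl group and one hydrogen, and both are drawn as stereocentres. The transition state of this step has the exo shape, with the carbonyl of the acetyl group s-cis to the N7-C9 double bond.

Geometries from B3LYP-D3(BJ)/def2-SVP; on them electronic energies in the gas phase, barriers from the complex of the two partners. Counted from the separated molecules this step's barrier at B3LYP/def2-SVP is 9.2 kcal/mol: the two first bind to a complex 1.1 kcal/mol below them, and it is from that complex that the climb to the saddle point starts; so the barriers here count from it. Keep basis-set superposition in mind: with a double-zeta basis, partners that sit close use each other's basis functions, so the complex and the saddle point both come out a few kcal/mol too low relative to the separated molecules. From B3LYP/def2-SVP to B3LYP-D3(BJ)/def2-SVP this step's barrier goes from 10.3 kcal/mol to 7.2 kcal/mol: by -3.1 kcal/mol. The 308 steps of its class computed alike show -2.1 kcal/mol in the median for that change, eight of ten between -3.2 kcal/mol and -1.3 kcal/mol: this step lies inside that span. What to allow for on a next step of this class computed alike: 1.1 kcal/mol around the barrier at B3LYP/def2-SVP with the class's median added, as in eight of ten or more of these steps. For this step too the sum came within the allowance: 8.2 kcal/mol, 1.0 kcal/mol from its barrier at B3LYP-D3(BJ)/def2-SVP; with nothing added the two barriers lie 3.1 kcal/mol apart; this step is one of the 308 steps counted.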